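`C[C:1](C)=[C:9](N)N[CH:5]=[O:4]`

The bonds of this step change in a ring of four atoms at the saddle point, C1, C9, C5 and O4, and the reaction as drawn is `C[C:1](C)=[C:9](N)N[CH:5]=[O:4]>>C[C:1]1(C)[O:4][CH:5]2N[C:9]21N`. Sorted by what happens to the bonds, this step stands with steps that start from one molecule, from a public data set, recomputed at one level, in which likewise a carbon-carbon bond forms, a carbon-oxygen bond forms, a carbon-carbon double bond becomes a single bond and a carbon-oxygen double bond becomes a single bond. The sorting looks at the changing bonds and at which of them share an atom, at nothing beyond in the molecule; the members hold up to 9 non-hydrogen atoms. The reactant is one open-chain molecule. C1 carries two methyl groups and is joined by a double bond to C9. C9 carries an amino group and a second nitrogen, which bears one hydrogen and links C9 to C5. C5 is the carbon of a formyl group: it carries one hydrogen and a double bond to O4. In the step, C9-C5 forms, a new carbon-carbon bond between the carbon that holds both nitrogens and the formyl carbon. C1-O4 forms as well, a new carbon-oxygen bond between the carbon with the two methyl groups and the formyl oxygen. C9-C1 drops to a single bond, and C5-O4 drops to a single bond. The product has two rings that share the C9-C5 bond. One is a three-membered ring of C9, C5 and the linking nitrogen; the other holds O4, now singly bonded to C1 and C5. C9 now bears four non-hydrogen neighbours, the amino group among them. The two barriers told here count from the minimum at the reactant end of the path; in this class one molecule passes through the saddle point; all at B3LYP-D3(BJ)/def2-SVP in the gas phase, the geometries and harmonic frequencies too. The zero-point energy is the vibrational energy left at absolute zero; the saddle point's share less the starting point's is added to the electronic barrier. A correction of -2.3 kcal/mol leads from this step's barrier of 91.8 kcal/mol in electronic energy to 89.5 kcal/mol with zero-point energy. Counted over 107 of the class's steps, the correction has a median of -1.6 kcal/mol; the middle four fifths reach from -2.5 kcal/mol to -1.0 kcal/mol; the step told here lies inside that range. Taking 1.6 kcal/mol off the electronic barrier of each of these steps gave the one with zero-point energy to within 0.9 kcal/mol in at least four cases in five: the margin to keep. Checked on this step itself: 90.2 kcal/mol from the rule, 89.5 kcal/mol from the calculation, a distance of 0.7 kcal/mol, inside the margin.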